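Which bonds have to be made and broken in `CO[B:5](OC)[CH2:1]/[CH:9]=[CH:4]/Cl.c1coc([CH:7]=[O:6])n1>>CO[B:5](OC)[O:6][C@@H:7](c1ncco1)[C@H:4](Cl)[CH:9]=[CH2:1]`, and what barrier does the calculation give for this step? As drawn, from left to right, this step is an allylboration of an aldehyde. The bonds to be made are C4-C7 and B5-O6, and the bond to be broken is C1-B5. The boronic ester `CO[B:5]([CH2:1]/[CH:9]=[CH:4]/Cl)OC` has two methoxy groups and the methylene carbon C1 on B5. C1 is bonded to C9, C9 is double-bonded to C4, and C4 bears one hydrogen and a chlorine atom, with C1 and the chlorine trans across that double bond. The aldehyde `[O:6]=[CH:7]c1ncco1` has its carbonyl carbon C7 double-bonded to O6 and attached to the ring carbon that lies between the nitrogen and the oxygen of a five-membered oxazole ring. In the product `[CH2:1]=[CH:9][C@@H:4](Cl)[C@@H:7]([O:6][B:5](OC)OC)c1ncco1`, B5 has three oxygen neighbours, O6 among them, and the molecule is a borate ester. O6-C7 drops to a single bond, C4-C9 drops to a single bond, and C9-C1 rises to a double bond, a terminal vinyl group on C4. C4 and C7 are both drawn as stereocentres with a defined configuration. At the saddle point, B5, O6, C7, C4, C9 and C1 form a ring of six atoms, in a boat shape. Nothing was optimised in a solvent model: the gas-phase geometries are kept, and the energy in such a model is computed on them as they are; a barrier is counted from the separated molecules; the level is B3LYP-D3(BJ)/def2-SVP throughout, and the kind of energy is electronic. For this step the calculation gives a barrier of 9.2 kcal/mol in the gas phase and of 9.9 kcal/mol in a conductor-like polarizable continuum model of toluene, a shift of +0.7 kcal/mol with the change of medium. With 56 steps of this class counted, the shifts centre on a median of +0.7 kcal/mol, with eight of ten inside +0.4 kcal/mol to +1.3 kcal/mol; this step belongs to those counted and lies within that span. As for a further step of this class, the class's rule gives that step's barrier in the conductor-like model of toluene as the one in the gas phase plus 0.7 kcal/mol, in most cases within 0.6 kcal/mol, the span's greatest distance from the median; what the margin covers is the shift's spread among the counted steps, not a model's error; the margin of this class is larger than half of its median shift (0.6 kcal/mol against 0.7 kcal/mol): in eight of ten counted steps the barrier shifts the same way, by +0.4 kcal/mol at one end and +1.3 kcal/mol at the other. Put to this step, the rule gives 9.2 kcal/mol plus 0.7 kcal/mol, or 9.9 kcal/mol: to the tenth the barrier computed in the conductor-like model of toluene; with nothing added the gap would be 0.7 kcal/mol.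

How often such an estimate holds was counted on some computed cases of the class; for further cases it may hold less often.

This step's gas-phase barrier is better taken from ωB97M-V/def2-TZVP, which on the same geometries gives 17.8 kcal/mol.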